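In `C[C:7]1=[CH:8][C:3](=O)[C@@:5]1(C)c1cccnc1>>C/[C:7]([CH:8]=[C:3]=O)=[C:5](/C)c1cccnc1`, C5 carries a methyl group and a pyridine ring, joined through the ring carbon meta to the nitrogen; C7 next to it carries a second methyl group, C8 one hydrogen, and C3 the carbonyl oxygen.

As drawn, from left to right, this step is an electrocyclic ring opening of a cyclobutenone to a vinylketene.

The reactant is a four-membered carbon ring, running C3, C8, C7, C5 and back to C3. C7 and C8 are joined by the double bond of the ring, and the ketone carbon C3 is bonded to C8 and C5. C5 is the saturated carbon of the ring. It holds four different groups, C3, C7, the methyl group and the pyridine ring, and it is drawn as a stereocentre. The bond that breaks therefore has the ketone carbon at one end and the carbon with the methyl group and the pyridine ring at the other.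

C3-C5 breaks, and the four-membered ring is lost with it. C3-C8 rises to a double bond, C7-C5 rises to a double bond, and C8-C7 drops to a single bond. No two atoms that stood apart in the reactant become bonded: each new double bond stands where a single bond was drawn.

The product is an open chain. C3 now bears two double bonds, one to the oxygen and one to C8, which make up the ketene unit. The new double bond C7-C5 has its two methyl groups drawn trans across it, and C5, with three neighbours, is a stereocentre no longer. Reactant and product are isomers, and every hydrogen stays on its carbon.

B3LYP-D3(BJ)/def2-SVP for energies, geometries and harmonic frequencies alike, an ideal gas at 298.15 K and 1 atm; in this class one molecule passes through the saddle point, and barriers count from the minimum at the reactant end of the path.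

From electronic to Gibbs free energy a barrier adds three changes: zero-point energy, thermal enthalpy, and entropy times minus the temperature.

This reaction's barrier: 24.5 kcal/mol in electronic energy, 23.3 kcal/mol in free energy; the correction is -1.2 kcal/mol.

Over 96 counted reactions of the class: a median of -1.4 kcal/mol, -2.0 kcal/mol to -1.0 kcal/mol for four in five; here it lies inside that range.

Taking 1.4 kcal/mol off the electronic barrier of each of these reactions gave the one in free energy to within 0.6 kcal/mol in at least four cases in five: the margin to keep.

Here: 24.5 kcal/mol less 1.4 kcal/mol leaves 23.1 kcal/mol, against 23.3 kcal/mol computed: 0.2 kcal/mol apart, inside the margin.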